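What happens in the step `C[C:7](=[O:5])[CH-:1][N+:8]#[C:2]C(F)(F)F>>C[c:7]1[o:5][c:2](C(F)(F)F)[n:8][cH:1]1`, and how high is the barrier to it?

The reactant holds an acetyl group whose carbonyl carbon C7 carries a methyl group and is double-bonded to O5. C7 is joined to C1, a carbon with one hydrogen and a formal negative charge. On the other side of C1 stands N8, which has a formal positive charge and is triple-bonded to C2. C2 carries the trifluoromethyl group. The reactant is therefore an open chain running O5, C7, C1, N8, C2, with the carbonyl oxygen at one end and the carbon bearing the trifluoromethyl group at the other. The two ends are unbonded as drawn, so a bond between them closes a ring.

The product as drawn is a five-membered ring with one oxygen and one nitrogen in it, and it bears no formal charges. In that ring C2 sits between O5 and N8, C7 sits between O5 and C1, and C1 keeps its hydrogen. The methyl group stays on C7 and the trifluoromethyl group stays on C2. Both drawings hold the same atoms, so the step is an isomerisation.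

Setting the two drawings side by side gives the bond changes. C2-O5 forms, and it is the one new bond of the step, while no bond breaks. C7-O5 drops to a single bond. C1-C7 rises to a double bond. C2-N8 drops to a double bond. What remains is the height of the barrier to this closure, and that takes a calculation.

No structure was relaxed in a solvent: each number there rests on single points at the gas-phase geometries and is set against the gas phase; energies are electronic, at B3LYP-D3(BJ)/def2-SVP, the barrier counted from the minimum at the reactant end of the path; 0.5 kcal/mol or less counts as about the same. The calculation finds a barrier of 3.2 kcal/mol in the gas phase for the ring closure. With the conductor-like model, acetonitrile raises the barrier by 1.2 kcal/mol; toluene raises it by 0.7 kcal/mol. With SMD, acetonitrile raises the barrier by 1.5 kcal/mol; toluene raises it by 1.1 kcal/mol. Which of the two continuum models is used, the conductor-like one or SMD, moves the barrier by no more than 0.5 kcal/mol for either solvent. Charges are IAO charges. The labelled atoms as drawn are the carbonyl carbon C7, its oxygen O5, the hydrogen-bearing carbon C1, the nitrogen N8 and the carbon C2 with the trifluoromethyl group; at them C2-O5 forms, C7-O5 drops to a single bond, C1-C7 rises to a double bond and C2-N8 drops to a double bond. At the transition state the labelled atoms bear about as much charge, signs aside, as at the reactant end of the path. In every 100 steps computed alike whose labelled atoms bear about as much charge, signs aside, at the transition state, acetonitrile in the conductor-like model lowers the barrier in 46, raises it in 18 and leaves it about the same in 36: this step belongs to the 18 with the higher barrier; in SMD acetonitrile raises this step's barrier.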